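The step is drawn as `c12n(cnc1c[c:7]([Cl:9])c(Cl)n2)CCC(COC(C)=O)COC(=O)C.c1cccc[c:3]1[O-:6]>>C(OC(=O)C)C(COC(=O)C)CCn1c2c(c[c:7]([O:6][c:3]3ccccc3)c(n2)Cl)nc1.[Cl-:9]`. In the substrate, C7 bears Cl9, and its two ring neighbours are a carbon with one hydrogen and a carbon with the second chlorine. That second carbon is bonded to a ring nitrogen. A chain with two acetate ester groups sits on a nitrogen of the other ring, away from the reacting atoms. In the phenoxide, the formal negative charge stands on O6, which is bonded to C3. The drawn change is confined to C7: C7-O6 forms and C7-Cl9 breaks, in the same step, and Cl9 appears as chloride. The second chlorine and both ester groups are the same in the product as in the substrate. The change drawn is an attack by an anionic nucleophile at an aromatic carbon that carries a halogen.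

How high is the barrier of this step? Does the answer depend on the kind of energy quoted, and on the zero of the count? In what follows, values are gas-phase electronic energy, counted from the isolated molecules, if nothing else is said. The source of both geometries and energies is a neural network potential named OrbMol v2. On this convention the step has a 3.7 kcal/mol barrier, in electronic energy, above the isolated molecules. A single initial conformer stands behind the barrier.

The next question concerns the kind of energy. In the treatment of low modes after Grimme, the entropy of each vibration lies between that of a harmonic oscillator and that of a free rotor, and the softer the vibration, the closer it comes to the rotor, while zero-point energy and enthalpy stay harmonic. The barrier measured from the isolated molecules climbs by 13.7 kcal/mol once free energy (1 atm, 298 K, low modes treated after Grimme) takes the place of electronic energy. The step then shows a 17.4 kcal/mol barrier, in free energy, above the separated molecules.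

From where is the barrier counted? The substrate and the phenoxide can be taken as two separate species, or as one assembly of both. From the partners' complex the electronic barrier is 21.6 kcal/mol higher than from the isolated molecules. The second count gives a 25.3 kcal/mol barrier, in electronic energy, above the complex of the two partners. In free energy, this step shows a 25.2 kcal/mol barrier, in free energy, above the two partners' complex.

In the products, O6 is bonded to C7 and Cl9 is a chloride anion. This step has a reaction energy of -17.2 kcal/mol, in electronic energy, between the two end minima, with the products still together as one complex (a count from the complex of the reactants, not from the separated molecules). The potential was trained to match ωB97M-V/def2-TZVPD. The energy of the saddle point was lowered by three tenths of a kcal/mol, to agree with DFT on related steps.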